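The case has two members, the 2-furyl member, `F[B-:1](F)([CH2:6][CH:3]=[CH2:5])[N+:2](Cc1ccco1)=[CH2:7]>>F[B:1](F)[N:2](Cc1ccco1)[CH2:7][CH2:5][CH:3]=[CH2:6]`, and the ethoxycarbonyl member, `CCOC(=O)C[N+:2]([B-:1](F)(F)[CH2:6][CH:3]=[CH2:5])=[CH2:7]>>CCOC(=O)C[N:2]([B:1](F)F)[CH2:7][CH2:5][CH:3]=[CH2:6]`.

Taken from left to right as drawn, each of the two reactions is a transfer of the allyl group from boron to the imine carbon within the adduct of an allylborane with an imine, over a ring of six, giving an aminoborane.

Both reactions share one reacting core, and its atoms carry the same labels in each. On the left-hand side, B1 carries two fluorine atoms and is bonded to N2 and to the allyl carbon C6; C6 is bonded to C3, and C3 to the terminal carbon C5 by a double bond. N2 is joined to the methylene carbon C7 by a double bond. B1 bears a formal negative charge and N2 a formal positive charge. On the right-hand side neither charge remains, and a chain runs from N2 through C7, C5 and C3 to the terminal carbon C6. The new bond on the right-hand side is C5-C7, and C6-B1 is lost. C3-C6 rises to a double bond, C5-C3 drops to a single bond, and N2-C7 drops to a single bond. The one changed group is the 2-furyl group in the 2-furyl member and the ethoxycarbonyl group in the ethoxycarbonyl member. On both sides of each reaction it stands on a methylene carbon bonded to N2, so it is one atom removed from N2 and further off from the other reacting atoms.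

The level B3LYP-D3(BJ)/def2-SVP and electronic energy are common to the four reaction energies; two reaction energies within 1.0 kcal/mol of each other are too close to call; otherwise the more negative one is named as the lower; a reaction energy is, for both members, the difference between the reactant and the product, each at its lowest located minimum, left-hand side subtracted from right-hand side; reactants and products keep their gas-phase structures, and the solvent model is applied to these in a single-point calculation.

In the gas phase the reaction energy of the 2-furyl member is -25.4 kcal/mol and that of the ethoxycarbonyl member -27.5 kcal/mol, so that the ethoxycarbonyl member lies 2.1 kcal/mol lower.

In a conductor-like polarizable continuum model of toluene, -22.0 kcal/mol is computed as the reaction energy of the 2-furyl member, -25.4 kcal/mol as that of the ethoxycarbonyl member, so that the ethoxycarbonyl member lies 3.4 kcal/mol lower.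

Subtracting the 2-furyl member's reaction energy from the ethoxycarbonyl member's gives the energy of a formal exchange: the ethoxycarbonyl member's reaction forwards, the 2-furyl member's backwards.

Putting the conductor-like model of toluene in place of the gas phase shifts the 2-furyl member's reaction energy by +3.4 kcal/mol and the ethoxycarbonyl member's by +2.1 kcal/mol: the difference goes from -2.1 kcal/mol to -3.4 kcal/mol, a change of 1.3 kcal/mol.

For 182 counted pairs from 134 reactions of the class, the median shift of a reaction energy is 3.0 kcal/mol in size, the median change of a difference 0.3 kcal/mol; eight in ten differences change by 0.6 kcal/mol or less; ranking is possible in the gas phase for 102 pairs: in the conductor-like model of toluene the ranking comes out the same in 95, opposite in none, too close to call in 7; the pairs counted for the class include this pair.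

Looking ahead to the next pair of this class, the difference in the gas phase is kept as the estimate in the conductor-like model of toluene, with 0.6 kcal/mol either way covering eight cases out of ten; the ranking is kept in 95 of 102 ranked pairs; a difference changes by 0.3 kcal/mol in the median, a reaction energy on its own shifts by 3.0 kcal/mol: at least twice as much; the accuracy of the continuum model is not what these counts test.

This pair's own difference changes by 1.3 kcal/mol between the two settings, outside the rule's 0.6 kcal/mol; the ethoxycarbonyl member stays the lower member, in the gas phase and in the conductor-like model of toluene.

How often such an estimate holds was counted on some computed cases of the class; for further cases it may hold less often.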